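Notes to self on the chloride exchange `[Cl-:4].COC(=O)[CH2:1][Cl:9]>>COC(=O)[CH2:1][Cl:4].[Cl-:9]`. Start with what is drawn. C1 is a methylene carbon: it carries two hydrogens, the chlorine Cl9 and the carbonyl carbon of a methyl ester group. The other reactant is a free chloride ion, Cl4. In the single step Cl4-C1 forms and C1-Cl9 breaks. What comes out is again `COC(=O)CCl` and a chloride ion, with only the labels swapped.

Now the view from the structures alone. The forecaster reasoned that identical entering and leaving groups make both sides the same compound, so that the reaction energy should vanish by symmetry. For the barrier, the forecaster argued that an unhindered primary carbon next to a carbonyl group should be a good substrate. It reasoned that the carbonyl pi system could take up electron density from the forming and breaking bonds, which should bring the barrier below that of a plain alkyl chloride. The forecaster also thought that a polar aprotic continuum would stabilise the small free anion somewhat more than the charge-spread transition state, so that the barrier should stay positive.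

Convention before any number: energies are given in electronic energy at ωB97M-V/def2-TZVP//B3LYP-D3(BJ)/ma-def2-SVP (with p functions on hydrogen) in a conductor-like polarizable continuum model of acetonitrile, unless something else is named, and a barrier is counted from the separated molecules; the geometries were optimised in that medium too. For the saddle point of this step the calculation gives a barrier in electronic energy above the separated molecules at ωB97M-V/def2-TZVP//B3LYP-D3(BJ)/ma-def2-SVP (with p functions on hydrogen) in a conductor-like polarizable continuum model of acetonitrile that comes to 17.3 kcal/mol. On the height of that climb, the blind forecast of 22.0 kcal/mol for the barrier in electronic energy above the separated molecules at ωB97M-V/def2-TZVP//B3LYP-D3(BJ)/ma-def2-SVP (with p functions on hydrogen) in a conductor-like polarizable continuum model of acetonitrile lies 4.7 kcal/mol over the calculated value. The blind forecast of 0.0 kcal/mol for the reaction energy in electronic energy between the separate, relaxed molecules of the two sides at ωB97M-V/def2-TZVP//B3LYP-D3(BJ)/ma-def2-SVP (with p functions on hydrogen) in a conductor-like polarizable continuum model of acetonitrile is exactly the calculated value and counts as a hit.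

Next, the same saddle point in other kinds of energy. With the vibrations counted at their lowest level, going from electronic energy to electronic energy with zero-point energy at B3LYP-D3(BJ)/ma-def2-SVP (with p functions on hydrogen) in a conductor-like polarizable continuum model of acetonitrile moves the barrier, counted from the separated molecules, by 0.3 kcal/mol, which counts as about the same. One step further, going from electronic energy to enthalpy at B3LYP-D3(BJ)/ma-def2-SVP (with p functions on hydrogen) in a conductor-like polarizable continuum model of acetonitrile moves the barrier, counted from the separated molecules, by 0.7 kcal/mol, which counts as about the same. The free energy of activation is the difference in free energy between the saddle point and the chosen starting point, with thermal and entropic terms included. For this exchange I note a barrier in free energy (harmonic, 1 atm) above the separated molecules at ωB97M-V/def2-TZVP//B3LYP-D3(BJ)/ma-def2-SVP (with p functions on hydrogen) in a conductor-like polarizable continuum model of acetonitrile that comes to 24.6 kcal/mol. Treating the low modes differently leaves a barrier in free energy (low modes after Grimme, 1 atm) above the separated molecules at ωB97M-V/def2-TZVP//B3LYP-D3(BJ)/ma-def2-SVP (with p functions on hydrogen) in a conductor-like polarizable continuum model of acetonitrile that comes to 24.5 kcal/mol. Changing the standard state as well yields a barrier in free energy (low modes after Grimme, 1 M) above the separated molecules at ωB97M-V/def2-TZVP//B3LYP-D3(BJ)/ma-def2-SVP (with p functions on hydrogen) in a conductor-like polarizable continuum model of acetonitrile that comes to 22.6 kcal/mol.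

Then the level, on fixed geometries: the barrier in electronic energy above the separated molecules in a conductor-like polarizable continuum model of acetonitrile, always with the saddle point and the minima on both sides as optimised at B3LYP-D3(BJ)/ma-def2-SVP (with p functions on hydrogen), comes to 13.6 kcal/mol at B3LYP-D3(BJ)/ma-def2-SVP (with p functions on hydrogen), 11.9 kcal/mol at B3LYP-D3(BJ)/def2-TZVP, 15.2 kcal/mol at PBE0-D3(BJ)/def2-TZVP, 19.7 kcal/mol at ωB97X-D/def2-TZVP and 17.3 kcal/mol at ωB97M-V/def2-TZVP.

Finally the medium. For the least polar of the three continua, going from the gas phase to a conductor-like polarizable continuum model of dichloromethane at B3LYP-D3(BJ)/ma-def2-SVP (with p functions on hydrogen), both on the geometries optimised in a conductor-like polarizable continuum model of acetonitrile, in electronic energy, raises the barrier, counted from the separated molecules, by 20.4 kcal/mol. For the home medium, going from the gas phase to a conductor-like polarizable continuum model of acetonitrile at B3LYP-D3(BJ)/ma-def2-SVP (with p functions on hydrogen), both on the geometries optimised in a conductor-like polarizable continuum model of acetonitrile, in electronic energy, raises the barrier, counted from the separated molecules, by 22.3 kcal/mol. And for the third one, going from the gas phase to a conductor-like polarizable continuum model of water at B3LYP-D3(BJ)/ma-def2-SVP (with p functions on hydrogen), both on the geometries optimised in a conductor-like polarizable continuum model of acetonitrile, in electronic energy, raises the barrier, counted from the separated molecules, by 22.6 kcal/mol.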